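`C1CC1[N:8]1C[CH2:5]1`

A cyclopropyl group on the nitrogen N8 and a methylene carbon C5 bonded directly to that nitrogen stand at the reacting atoms in the step as drawn: `C1CC1[N:8]1C[CH2:5]1>>C1CC1[NH+:8]1C[CH-:5]1`. The steps classed with this one are steps that start from one molecule, taken from two public data sets and computed anew; they share one pattern of bonds with it: a hydrogen-nitrogen bond forms and a carbon-hydrogen bond breaks. The sorting looks at the changing bonds and at which of them share an atom, at nothing beyond in the molecule; the members hold up to 9 non-hydrogen atoms. The reactant `C1CC1[N:8]1C[CH2:5]1` is an aziridine, a three-membered ring of one nitrogen and two carbons, and no atom in it carries a formal charge. Its substituent is a second three-membered ring, this one of three carbons, joined through one of them to the ring nitrogen. N8 has three bonds, all to carbon, and bears no hydrogen. C5 is bonded to N8, to the other ring carbon and to two hydrogens, one of which is H5. Two bonds change, and H5 is the atom they share: the C5-H5 bond breaks, and the N8-H5 bond forms. The product `[CH-:5]1C[NH+:8]1C1CC1` has a formally positive nitrogen at N8, now bearing the former H5, and a formally negative carbon at C5, which keeps one hydrogen. These two opposite formal charges stand on adjacent ring atoms, and the molecule carries no net charge. Both barriers count from the minimum at the reactant end of the path, at B3LYP-D3(BJ)/def2-SVP in the gas phase, with geometries and harmonic frequencies of that level; in this class one molecule passes through the saddle point. To the electronic barrier is added the change in zero-point energy, the energy that a molecule's vibrations keep even at absolute zero. In electronic energy the barrier is 68.5 kcal/mol, with zero-point energy 65.3 kcal/mol: this step's correction comes to -3.2 kcal/mol. Counted over 197 of the class's steps, the correction has a median of -3.7 kcal/mol; the middle four fifths reach from -4.3 kcal/mol to -3.2 kcal/mol; the step told here lies at the upper end of that range. To estimate a further step of this class, take 3.7 kcal/mol off its electronic barrier and expect to be within 0.6 kcal/mol, as for at least four in five counted steps. Applied here the rule yields 64.8 kcal/mol, the calculation 65.3 kcal/mol; that leaves 0.5 kcal/mol, which is inside the margin.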